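The ring in which the bonds change has five atoms at the saddle point, and the drawing shows where they come from: `[CH:5]#[N+:2][NH-:8].FC(F)(F)C[C:6]#[CH:4]>>FC(F)(F)C[c:6]1[nH:8][n:2][cH:5][cH:4]1`. The step drawn here, read from left to right, is a 1,3-dipolar cycloaddition of a nitrile imine to an alkyne. Going round the ring, C5, N2 and N8 belong to the first molecule, and C6 and C4 belong to the alkyne. C6 carries the methylene that bears the trifluoromethyl group, and C4 carries a hydrogen. Two bonds form, C5-C4 and N8-C6. C5-N2 and C4-C6 are drawn triple on the left and stand as ring bonds in the product. For anyone making this compound, the drawing settles one thing at once: the side chain ends up on C6, right next to N8, the nitrogen with the hydrogen.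

The saddle point and the minima on both sides were optimised at B3LYP-D3(BJ)/def2-SVP, and every other level in this text is a single point on those geometries. Two plain questions remain. How high is the barrier to closing the ring? And how far does that number differ from one level to another? Here the level is B3LYP-D3(BJ)/def2-SVP in the gas phase, energies are told in electronic energy and a barrier is measured from the separated molecules, save where something else is named.

I start with the dispersion term. At B3LYP-D3(BJ)/def2-SVP, in electronic energy, the D3(BJ) dispersion term lowers the barrier, counted from the separated molecules, by 4.9 kcal/mol. The next level keeps the name of the geometry's own level and changes the basis set. With B3LYP-D3(BJ)/def2-SVP as the reference, B3LYP-D3(BJ)/6-31G(d)//B3LYP-D3(BJ)/def2-SVP moves the barrier, counted from the separated molecules, by no more than 1.0 kcal/mol, in electronic energy in the gas phase: the two values count as about the same. Three levels with other functionals remain, and I take them one at a time. With B3LYP-D3(BJ)/def2-SVP as the reference, M06-2X/6-311+G(d,p)//B3LYP-D3(BJ)/def2-SVP gives a barrier, counted from the separated molecules, that is 2.7 kcal/mol higher, in electronic energy in the gas phase. Next in line, with B3LYP-D3(BJ)/def2-SVP as the reference, ωB97M-V/def2-TZVP//B3LYP-D3(BJ)/def2-SVP gives a barrier, counted from the separated molecules, that is 3.7 kcal/mol higher, in electronic energy in the gas phase. Last of the three, with B3LYP-D3(BJ)/def2-SVP as the reference, ωB97X-D/def2-SVP//B3LYP-D3(BJ)/def2-SVP gives a barrier, counted from the separated molecules, that is 2.8 kcal/mol higher, in electronic energy in the gas phase.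

Now the barriers themselves, in the same order of levels, with the geometry's own level at the head of the list. In the calculation, the barrier in electronic energy above the separated molecules in the gas phase, always with the saddle point and the minima on both sides as optimised at B3LYP-D3(BJ)/def2-SVP, comes to 4.1 kcal/mol at B3LYP-D3(BJ)/def2-SVP, 9.0 kcal/mol at B3LYP/def2-SVP, 3.1 kcal/mol at B3LYP-D3(BJ)/6-31G(d), 6.8 kcal/mol at M06-2X/6-311+G(d,p), 7.8 kcal/mol at ωB97M-V/def2-TZVP and 6.9 kcal/mol at ωB97X-D/def2-SVP.

Anyone who wants the product also looks at the other end of the path: how much energy does the whole step release? The calculation has a -112.5 kcal/mol reaction energy between the separate, relaxed molecules of the two sides, in electronic energy at B3LYP-D3(BJ)/def2-SVP in the gas phase. Beside it stand a -107.5 kcal/mol reaction energy between the separate, relaxed molecules of the two sides, in electronic energy at B3LYP/def2-SVP//B3LYP-D3(BJ)/def2-SVP in the gas phase and a -113.2 kcal/mol reaction energy between the separate, relaxed molecules of the two sides, in electronic energy at B3LYP-D3(BJ)/6-31G(d)//B3LYP-D3(BJ)/def2-SVP in the gas phase. For the three remaining levels the step has a -111.9 kcal/mol reaction energy between the separate, relaxed molecules of the two sides, in electronic energy at M06-2X/6-311+G(d,p)//B3LYP-D3(BJ)/def2-SVP in the gas phase, a -112.9 kcal/mol reaction energy between the separate, relaxed molecules of the two sides, in electronic energy at ωB97M-V/def2-TZVP//B3LYP-D3(BJ)/def2-SVP in the gas phase and a -120.9 kcal/mol reaction energy between the separate, relaxed molecules of the two sides, in electronic energy at ωB97X-D/def2-SVP//B3LYP-D3(BJ)/def2-SVP in the gas phase.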